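The bonds to follow stand in `C[Si](C)(C)C[C@@H:7]1[CH2:8][C:2](=O)[CH2:3]1>>C[Si](C)(C)C[CH:7]=[CH2:3].O=[C:2]=[CH2:8]`: C8-C7 and C3-C2 break. The step drawn here, read from left to right, is a [2+2] cycloreversion of a cyclobutanone to a ketene and an alkene. Notes on the reactant, `C[Si](C)(C)C[CH:7]1[CH2:8][C:2](=O)[CH2:3]1`: it is a four-membered carbon ring, running C7, C8, C2, C3 and back to C7. C2 is the carbonyl carbon and carries the ring's oxygen substituent as a double bond. Its two ring neighbours, C8 and C3, are methylene carbons with two hydrogens each. C7 stands opposite C2 and bears one hydrogen and a trimethylsilylmethyl group, meaning a methylene carbon joined to a silicon that has three methyl groups. C7 is the one ring carbon with a substituent other than the carbonyl oxygen. Cutting C8-C7 and C3-C2 takes out two opposite sides of the ring and leaves two molecules. C8-C2 rises to a double bond, which gives the ketene `C=C=O`. C7-C3 rises to a double bond, which gives the alkene `[CH2:3]=[CH:7]C[Si](C)(C)C`, with a methylene end at C3 and the silylmethyl group on C7. Barriers from the reactant at its lowest located minimum, in electronic energy, in the gas phase, on geometries optimised at B3LYP-D3(BJ)/def2-SVP. +2.5 kcal/mol: by so much this step's barrier moves from M06-2X/def2-TZVP, 45.1 kcal/mol, to ωB97M-V/def2-TZVP, 47.6 kcal/mol. Over 44 steps of the class, computed alike, that change has a median of +2.2 kcal/mol; its middle eight tenths run from +1.9 kcal/mol to +3.2 kcal/mol: this step lies inside that span. What to allow for on a next step of this class computed alike: 1.0 kcal/mol around the barrier at M06-2X/def2-TZVP with the class's median added, as in eight of ten or more of these steps. Left as it stands, this step's 45.1 kcal/mol at M06-2X/def2-TZVP lies 2.5 kcal/mol from its barrier at ωB97M-V/def2-TZVP; the class's median added gives a sum of 47.3 kcal/mol, 0.3 kcal/mol away: within the allowance. This step is one of the 44 steps counted.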